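`O=C1NCCC12CC[N:2]([c:6]1c(Cl)cn[cH:9][c:3]1-[c:4]1[s:1]cc[c:8]1[CH3:7])CC2`

I start with the rings. A thiophene and a pyridine, joined by a single bond from C4 to C3.

`O=C1NCCC12CC[N:2]([c:6]1c(Cl)cn[cH:9][c:3]1-[c:4]1[s:1]cc[c:8]1[CH3:7])CC2`

A piperidine hangs on the pyridine through N2, and a chlorine sits on the neighbouring ring carbon. The far end of the piperidine shares a spiro carbon with a lactam ring. The moving part is the C4-C3 bond. The motion is the passage of two linked aromatic rings through one plane. I sort the four flanking atoms next. Of the four atoms beside the axis, C8 bears a methyl group, S1 is bare, C6 bears a nitrogen substituent and C9 bears a hydrogen. OrbMol v2 (a neural network potential) gave both geometries and energies. Before any number, I read the forecast.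

The forecaster saw that the flanks of the axis were unequal and judged this passage the kinder one, pairing methyl with hydrogen and sulfur with the amino group, while the other passage would press the methyl into the piperidine. At the start the forecaster took the rings to be strongly twisted, with methyl and amino group both crowding the inter-ring bond, yet some conjugation seemed to favour a tilt short of perpendicular. On reaching the plane, two contacts were thought to build up: the methyl hydrogens against H9, and S1 against N2 and its ring methylene groups. The chlorine beside C6 already held the piperidine out of the pyridine plane, the forecaster reasoned, leaving N2 little room to retreat, although its methylene groups straddled the plane and left S1 a partial gap. The wide exterior angles of the thiophene were expected to splay both contacts apart, regained conjugation to offset part of the strain, and small angle bending and ring puckering to relieve more. The forecaster therefore settled on a moderate barrier, above that of a simple singly hindered biaryl and far from locked.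

Now I turn to the calculation. The potential was built to copy ωB97M-V/def2-TZVPD. I track the starting form, the top of the barrier and the final form. The twist of one ring against the other goes from about 75° in the starting form to 0° at the top of the barrier and to about 75° in the final form. The forecast of 62° for the twist at the start was about 13° too narrow. At the top of the barrier C8 faces C9 and S1 faces C6. The torsion C8-C4-C3-C6 is 180° at the top of the barrier.

I look at the edges now. H7 belongs to the methyl group. On the edge where C8 faces C9, the closest contact at the top of the barrier is H7···H9 at 2.02 Å. At the top of the barrier, where S1 meets C6, S1···N2 is down to 2.70 Å. I check the axis and the angle at C3 too. C4-C3 is 1.48 Å at all three points. The angle C4-C3-C6 is 121° in the starting form, 123° at the top of the barrier and 121° in the final form. C6-N2 turns as well on the way.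

Then the energy. The scale is gas-phase electronic energy, from the first minimum. The path crosses a saddle point 6.6 kcal/mol above the start. The path began from one starting conformer. On the barrier the forecaster said 6.5 kcal/mol, which is 0.1 kcal/mol too low. Start and end carry the same drawing. The end minus the start comes to 0.1 kcal/mol, and the two count as level. Last item. The passage with C8 facing C6 was not computed.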